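Let us begin with what the forecaster had in front of it and what it lacked: the two structures, the bonds that change, the level and the medium, and no number of the calculation at all. We write the step on the board: `[H]/[N:8]=[N:6]\C.C=[C:3](C)[CH:7](C)[NH2:9]>>[H]/[N:9]=[CH:7]\C.C=[C:3](C)[N:6](C)[NH2:8]`. Partner A is `C=[C:3](C)[CH:7](C)[NH2:9]`, which bears H9, C3, C7 and N9, and partner B is `[H]/[N:8]=[N:6]\C`, which bears N6 and N8.

What can we read off the drawing? C3 carries a methyl group, a methylene end and C7, and C7 carries a methyl group and the amino nitrogen N9. In partner B, N6 carries a methyl group and N8 carries a hydrogen. Going across the arrow, C3-C7 breaks and N6-C3 forms, while H9-N9 breaks and N8-H9 forms. C7-N9 rises to a double bond and N6-N8 drops to a single bond. At the transition state the reacting atoms form a ring of six atoms.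

The forecaster pictured the step as a cyclic group transfer. It reasoned that cleaving a carbon-carbon single bond inside the loop would be costly because that bond would have no pi character to soften it. It thought the weak pi bond between the two nitrogens would pay back part of the cost. The forecaster still expected the cleavage to dominate the barrier. For the moving hydrogen, the forecaster mistakenly took the two nitrogens to be of similar basicity, though the amino nitrogen N9 is far more basic than the diazene nitrogen N8, and so thought they should share it roughly midway. The forecaster expected it to stay slightly closer to N9 because the carbon-carbon bond would be only partly broken at that point. The forecaster concluded that a hydrogen near the midpoint and heavy-atom bonds partly made and partly broken would give a central transition state.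

Now the calculation, and we fix the convention before any energy goes on the board: barriers are counted from the complex of the two partners; unless something else is named they are given in electronic energy, in the gas phase, at ωB97M-V/def2-TZVP//B3LYP-D3(BJ)/def2-SVP. The calculation gives a barrier of 74.9 kcal/mol in electronic energy above the complex of the two partners at ωB97M-V/def2-TZVP//B3LYP-D3(BJ)/def2-SVP in the gas phase. The blind forecast of 40.0 kcal/mol for the barrier in electronic energy above the complex of the two partners at ωB97M-V/def2-TZVP//B3LYP-D3(BJ)/def2-SVP in the gas phase lies 34.9 kcal/mol under the calculated value. For the balance of the step we have a reaction energy of -5.3 kcal/mol in electronic energy between the minima at the two ends of the path at ωB97M-V/def2-TZVP//B3LYP-D3(BJ)/def2-SVP in the gas phase.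

We go to the saddle point itself, which carries a single imaginary frequency of 742i cm-1. At the receiving nitrogen we compare N8-H9 at 1.03 Å at the product end of the path with N8-H9 at 1.12 Å at the transition state. The forecast of 1.40 Å for N8-H9 is 0.28 Å longer than the calculated value. Over at N9 we set H9-N9 at 1.02 Å at the reactant end of the path beside H9-N9 at 1.47 Å at the transition state. The forecast of 1.20 Å for H9-N9 is 0.27 Å shorter than the calculated value. For the new bond at C3 the optimised structures have N6-C3 at 1.39 Å at the product end of the path and N6-C3 at 1.96 Å at the transition state. The bond being cleaved shows C3-C7 at 1.53 Å at the reactant end of the path and C3-C7 at 1.87 Å at the transition state.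

Lengths alone leave us wanting a second measure, so we turn to electrons. Bond orders are Wiberg bond orders in the IAO basis and charges are IAO charges, at B3LYP-D3(BJ)/def2-SVP. The two bonds to the moving hydrogen show a bond order of 0.63 for N8-H9 at the transition state and a bond order of 0.28 for H9-N9. The two heavy-atom bonds of the ring show a bond order of 0.49 for N6-C3 and a bond order of 0.57 for C3-C7. The two bonds that change their order show a bond order of 1.37 for C7-N9 and a bond order of 1.35 for N6-N8. Between the partners, partner A has given up 0.13 e of charge at the transition state, and partner B has taken up 0.13 e of charge at the transition state.

How far has each bond come? N8-H9 stands at 71% of its change in bond order at the transition state, and H9-N9 stands at 73% of its change in bond order. N6-C3 stands at 43% of its change in bond order, and C3-C7 stands at 41% of its change in bond order. Along the path the bonds change in one stage. The four forming and breaking bonds have made 57% of their change in bond order on average at the transition state, and we note a synchronicity of 0.82 at the transition state. The blind forecast that the transition state would be central holds: the transition state is central.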